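How high is the barrier of the step `C[C:3]1=[C:7](C=O)[C@@H:1]2[CH:5]=[CH:2][C@H:10]1[C:11](=O)[O:6]2>>O=[C:11]=[O:6].C[c:3]1[cH:10][cH:2][cH:5][cH:1][c:7]1C=O`, and which number does "the barrier" stand for?

As drawn, C3 carries the methyl group and C7 the aldehyde group, and a double bond joins C3 to C7. C1 is bonded to C7 and to the ester oxygen O6, while C10 is bonded to C3 and to the carbonyl carbon C11. The methyl and aldehyde groups therefore stand next to the atoms whose bonds change, and on neither of the two bridgehead carbons. C10-C11 and C1-O6 break, and the six carbons C1, C5, C2, C10, C3 and C7 remain as a benzene ring.

The step drawn here, read from left to right, is a retro-Diels-Alder loss of carbon dioxide from the bicyclic adduct of a 2-pyrone and an alkyne.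

The forecaster reasoned that the new aromatic ring would lend the transition state some of its stabilisation. The forecaster judged that neither ring substituent would get in the way of the departing fragment. One would expect a barrier below that for losing carbon dioxide from a bicyclic lactone giving only a cyclohexadiene. The forecaster expected the step to run strongly downhill. Free carbon dioxide should count in its favour; the lost bicycle should count as well; the aldehyde should gain conjugation with the new ring.

Unless something else is named, an energy here is an electronic energy at ωB97M-V/def2-TZVP on geometries from B3LYP-D3(BJ)/def2-SVP in the gas phase, and a barrier is counted from the reactant at its lowest located minimum.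

The calculation gives a 20.4 kcal/mol barrier in electronic energy above the reactant at its lowest located minimum at ωB97M-V/def2-TZVP//B3LYP-D3(BJ)/def2-SVP in the gas phase.

The blind forecast of 26.0 kcal/mol for the barrier in electronic energy above the reactant at its lowest located minimum at ωB97M-V/def2-TZVP//B3LYP-D3(BJ)/def2-SVP in the gas phase came out 5.6 kcal/mol too high.

Zero-point energy enters first and gives an 18.4 kcal/mol barrier in electronic energy with zero-point energy above the reactant at its lowest located minimum at ωB97M-V/def2-TZVP//B3LYP-D3(BJ)/def2-SVP in the gas phase. Next comes an 18.7 kcal/mol barrier in enthalpy above the reactant at its lowest located minimum at ωB97M-V/def2-TZVP//B3LYP-D3(BJ)/def2-SVP in the gas phase. The harmonic treatment then brings an 18.1 kcal/mol barrier in free energy (harmonic, 1 atm) above the reactant at its lowest located minimum at ωB97M-V/def2-TZVP//B3LYP-D3(BJ)/def2-SVP in the gas phase. Treating the low modes after Grimme yields an 18.2 kcal/mol barrier in free energy (low modes after Grimme, 1 atm) above the reactant at its lowest located minimum at ωB97M-V/def2-TZVP//B3LYP-D3(BJ)/def2-SVP in the gas phase.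

The standard state of a free energy says at which reference pressure or concentration each gaseous or dissolved species is counted. A concentration standard state gives an 18.1 kcal/mol barrier in free energy (harmonic, 1 M) above the reactant at its lowest located minimum at ωB97M-V/def2-TZVP//B3LYP-D3(BJ)/def2-SVP in the gas phase, and with the low modes after Grimme it gives an 18.2 kcal/mol barrier in free energy (low modes after Grimme, 1 M) above the reactant at its lowest located minimum at ωB97M-V/def2-TZVP//B3LYP-D3(BJ)/def2-SVP in the gas phase.

The level of theory is the next thing to vary: on the geometries optimised at B3LYP-D3(BJ)/def2-SVP, the saddle point's and those of the minima on both sides, the barrier in electronic energy above the reactant at its lowest located minimum in the gas phase comes to 15.4 kcal/mol at B3LYP-D3(BJ)/def2-SVP, 14.3 kcal/mol at B3LYP-D3(BJ)/def2-TZVP, 21.0 kcal/mol at M06-2X/def2-TZVP, 19.0 kcal/mol at ωB97X-D/6-311+G(d,p) and 20.4 kcal/mol at ωB97M-V/def2-TZVP. Seen from the geometries' own level, going from B3LYP-D3(BJ)/def2-SVP to B3LYP-D3(BJ)/def2-TZVP//B3LYP-D3(BJ)/def2-SVP, in electronic energy in the gas phase, lowers the barrier, counted from the reactant at its lowest located minimum, by 1.1 kcal/mol. In a second comparison, going from B3LYP-D3(BJ)/def2-SVP to M06-2X/def2-TZVP//B3LYP-D3(BJ)/def2-SVP, in electronic energy in the gas phase, raises the barrier, counted from the reactant at its lowest located minimum, by 5.6 kcal/mol. In a third, going from B3LYP-D3(BJ)/def2-SVP to ωB97X-D/6-311+G(d,p)//B3LYP-D3(BJ)/def2-SVP, in electronic energy in the gas phase, raises the barrier, counted from the reactant at its lowest located minimum, by 3.6 kcal/mol.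

Solvent enters last: going from the gas phase to a conductor-like polarizable continuum model of acetonitrile at B3LYP-D3(BJ)/def2-SVP, in electronic energy, moves the barrier, counted from the reactant at its lowest located minimum, by 0.1 kcal/mol, which counts as about the same, and going from the gas phase to the SMD (solvation model based on density) continuum model of acetonitrile at B3LYP-D3(BJ)/def2-SVP, in electronic energy, moves the barrier, counted from the reactant at its lowest located minimum, by 0.1 kcal/mol, which counts as about the same. The second solvent follows: going from the gas phase to a conductor-like polarizable continuum model of toluene at B3LYP-D3(BJ)/def2-SVP, in electronic energy, moves the barrier, counted from the reactant at its lowest located minimum, by 0.1 kcal/mol, which counts as about the same, and going from the gas phase to the SMD (solvation model based on density) continuum model of toluene at B3LYP-D3(BJ)/def2-SVP, in electronic energy, moves the barrier, counted from the reactant at its lowest located minimum, by 0.0 kcal/mol, which counts as about the same.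

Where does the step lead? The path has a -50.8 kcal/mol reaction energy in electronic energy between the minima at the two ends of the path at B3LYP-D3(BJ)/def2-SVP in the gas phase. It also has a -46.2 kcal/mol reaction energy in electronic energy between the minima at the two ends of the path at ωB97M-V/def2-TZVP//B3LYP-D3(BJ)/def2-SVP in the gas phase. The step comes to a -41.4 kcal/mol reaction energy in electronic energy between the separate, relaxed molecules of the two sides at ωB97M-V/def2-TZVP//B3LYP-D3(BJ)/def2-SVP in the gas phase.

The blind forecast of -58.0 kcal/mol for the reaction energy in electronic energy between the separate, relaxed molecules of the two sides at ωB97M-V/def2-TZVP//B3LYP-D3(BJ)/def2-SVP in the gas phase came out 16.6 kcal/mol too low.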